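`FC(F)(F)[C:7]#[N+:4][O-:8].CO[C@@H](C)[CH:6]=[O:3]`

A trifluoromethyl group sits on C7 of the nitrile oxide `FC(F)(F)[C:7]#[N+:4][O-:8]`, and the triple bond C7-N4 runs from that carbon to N4, which carries the positive charge, while O8 carries the negative one. The aldehyde `CO[C@@H](C)[CH:6]=[O:3]` has one hydrogen on its carbonyl carbon C6, and the carbon next to C6 is a stereocentre bearing a methoxy group and a methyl group. The product side is one molecule, `CO[C@@H](C)[C@H:6]1[O:8][N:4]=[C:7](C(F)(F)F)[O:3]1`.

The step drawn here, read from left to right, is a 1,3-dipolar cycloaddition of a nitrile oxide to a carbonyl group.

The product holds a five-membered ring, running C6, O8, N4, C7, O3 and back to C6. Two bonds are new: C7-O3 joins the nitrile carbon to the carbonyl oxygen, and O8-C6 joins the oxygen of the nitrile oxide to the carbonyl carbon. The carbon-oxygen double bond O3-C6 drops to a single bond, and C7-N4, a triple bond on the left, is drawn as a double bond in the ring. The product drawing has no formal charges on N4 and O8. C6 is now a ring carbon bonded to two oxygens, a hydrogen and the side chain, and the drawing gives it a defined configuration as a new stereocentre. C7 stands between O3 and N4, with its trifluoromethyl group outside the ring.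

The comparison is of electronic energies in the gas phase; the geometries come from B3LYP-D3(BJ)/def2-SVP and stay the same at both levels; reaction energies are differences between the separate, relaxed molecules of the two sides.

From B3LYP-D3(BJ)/def2-SVP to B3LYP-D3(BJ)/def2-TZVP this step's reaction energy goes from -36.5 kcal/mol to -32.8 kcal/mol: the reaction energy shifts by +3.7 kcal/mol.

Among the 73 steps counted for this class, the shift has its median at +3.9 kcal/mol; +2.8 kcal/mol to +4.9 kcal/mol holds eight of ten; this step, one of those counted, lies inside that span.

With a further step of this class in hand, the reaction energy at B3LYP-D3(BJ)/def2-TZVP is estimated as the one at B3LYP-D3(BJ)/def2-SVP plus 3.9 kcal/mol, allowing 1.1 kcal/mol, as far as that span reaches from the median; what the margin covers is the shift's spread among the counted steps, not the error of either level.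

For this step the rule yields -36.5 kcal/mol plus 3.9 kcal/mol, that is -32.6 kcal/mol; at B3LYP-D3(BJ)/def2-TZVP the calculation gives -32.8 kcal/mol; 0.2 kcal/mol apart, inside the margin. For steps of this kind the more reliable ωB97M-V/def2-TZVP puts the reaction energy about 12 kcal/mol lower than B3LYP-D3(BJ)/def2-TZVP does, which would make it about -45 kcal/mol for this step.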